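The bonds to be made and broken, named by atom labels, can be read from the reaction as drawn: `C[Si](C)(C)[N:9]=[N+:2]=[N-:6].COC[C:1]#[CH:3]>>COC[c:1]1[n:6][n:2][n:9]([Si](C)(C)C)[cH:3]1`. The step drawn here, read from left to right, is a 1,3-dipolar cycloaddition of an azide to an alkyne.

Two bonds form, N9-C3 and N6-C1, and neither molecule loses an atom. The azide `C[Si](C)(C)[N:9]=[N+:2]=[N-:6]` is trimethylsilyl azide, a chain of three nitrogens. N9 is bonded to a silicon atom that carries three methyl groups, N2 is the central nitrogen with the formal positive charge, and N6 is the terminal nitrogen with the formal negative charge. As drawn, N9-N2 and N2-N6 are both double bonds. The silicon group stands on N9, so the chain has one substituted end and one bare end, N6. The alkyne `[CH:3]#[C:1]COC` is methyl propargyl ether, and its triple bond joins C1 and C3. C1 carries the methoxymethyl group, a methylene linked through oxygen to a methyl group, and C3 carries one hydrogen. The alkyne thus also has two different ends. The labels fix the orientation: the silylated nitrogen N9 meets C3, the carbon with the hydrogen, and the terminal nitrogen N6 meets C1, the carbon with the methoxymethyl group. What is new in the product `COC[c:1]1[cH:3][n:9]([Si](C)(C)C)[n:2][n:6]1` is a five-membered ring closed by N9-C3 and N6-C1, in which the former azide chain and the former triple bond are ring bonds. In it N9 bears the trimethylsilyl group, C1 the methoxymethyl group and C3 its hydrogen, while N2 and N6 bear no substituent.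

On geometries from B3LYP-D3(BJ)/def2-SVP throughout: electronic energies in the gas phase, with barriers from the separated molecules. 20.8 kcal/mol at B3LYP/def2-SVP, 15.0 kcal/mol at B3LYP-D3(BJ)/def2-SVP: this step's barrier moves by -5.8 kcal/mol between the two. The 131 steps of its class computed alike show -6.6 kcal/mol in the median for that change, eight of ten between -8.0 kcal/mol and -5.2 kcal/mol: this step lies inside that span. In eight of ten or more of these steps the class's median, added to the barrier at B3LYP/def2-SVP, gave the barrier at B3LYP-D3(BJ)/def2-SVP to within 1.4 kcal/mol: on a next step of the class computed alike allow for that much. For this step the sum is 14.2 kcal/mol and the barrier at B3LYP-D3(BJ)/def2-SVP 15.0 kcal/mol: 0.8 kcal/mol apart, within the allowance; taken as it is, the barrier at B3LYP/def2-SVP misses that at B3LYP-D3(BJ)/def2-SVP by 5.8 kcal/mol; this step is itself among the 131 steps counted.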